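`C[N:1](N)[CH2:8][CH:7](N)[C:3]#N`

Take the ring of four reacting atoms at the saddle point, N1, C3, C7 and C8, and read it off the reaction as drawn: `C[N:1](N)[CH2:8][CH:7](N)[C:3]#N>>N[CH:7]=[CH2:8].C[N:1](N)[C:3]#N`. In this step, as in every member of its class, a carbon-nitrogen bond forms, a carbon-carbon bond breaks, a carbon-nitrogen bond breaks and a carbon-carbon single bond becomes a double bond; the members are steps that start from one molecule, all from two public data sets and recomputed here. In the steps of one class the same bonds change and the same ones share an atom; the members have at most 10 non-hydrogen atoms.

What do you have at the start? One open-chain molecule, `C[N:1](N)[CH2:8][CH:7](N)[C:3]#N`. N1 carries a methyl group and an amino group, and its third bond goes to C8. C8 is a methylene carbon bonded to C7. C7 bears one hydrogen and an amino group, and its remaining bond runs to C3, the carbon of the cyano group. Where do the two ends of the ring stand? N1 and C3 share no bond in the reactant, and C8 and C7 lie between them. Which bonds change, then? N1-C3 forms. C7-C3 breaks. C8-N1 breaks. C7-C8 rises to a double bond. And what do you get? Two molecules from one. In `[CH2:8]=[CH:7]N` the new double bond joins C7 and C8, and C7 bears the amino group. In `C[N:1](N)[C:3]#N` the new bond joins N1 to C3, and N1 now bears the methyl group, the amino group and the cyano group.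

One level throughout, B3LYP-D3(BJ)/def2-SVP, gas phase, geometries and harmonic frequencies included; in this class one molecule passes through the saddle point; each barrier is taken from the minimum at the reactant end of the path. The zero-point energy is the vibrational energy left at absolute zero; the saddle point's share less the starting point's is added to the electronic barrier. This step's barrier: 71.3 kcal/mol in electronic energy, 68.9 kcal/mol with zero-point energy; the correction is -2.4 kcal/mol. 387 steps counted for the class: a median correction of -2.6 kcal/mol, four in five between -3.4 kcal/mol and -1.6 kcal/mol; this step's correction lies inside that range. On a further step of the class take 2.6 kcal/mol off the electronic barrier and keep a margin of 1.0 kcal/mol: that held in at least four of five counted steps. Checked on this step itself: 68.7 kcal/mol from the rule, 68.9 kcal/mol from the calculation, a distance of 0.2 kcal/mol, inside the margin.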